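What could the forecaster see? Only the drawn structures, the four bonds that change, and what was asked. It saw no length, no bond order, no energy. I begin from the same place.

The reactants are `[H]/N=[C:5](/C)[NH2:6]` and `C=[CH:7][N:2](C)C`. The products are `[H]/N=[C:5](/C)[N:2](C)C` and `C=[CH:7][NH2:6]`. I read the labels. In the reactants C5 carries the amino nitrogen N6. C7 carries the dimethylamino nitrogen N2. In the products the two nitrogens have changed places. So N2-C5 forms and C7-N6 forms. C5-N6 breaks and N2-C7 breaks. The reacting atoms C5, N6, C7 and N2 form a ring of four atoms at the transition state.

Now the forecast. The forecaster reasoned that a four-centre swap between neutral closed-shell partners should be costly. It reasoned that each nitrogen lone pair would have to point at both carbons at once. It thought that each carbon would give up the conjugation with its own nitrogen. To the forecaster, the electrophilic character of the amidine carbon should help the incoming nitrogen, while the electron-rich enamine carbon should not help, and it judged that the two effects would roughly cancel. A high barrier was expected.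

On the look of the transition state, the forecaster reasoned that one amino group would simply replace another of the same type on each carbon. It expected the two sides to lie close in energy. The forecaster concluded that bond making and bond breaking should be balanced, and it expected a central transition state.

On the lengths, the forecaster expected the forming bond from N2 to C5 to be long but clearly interacting. It expected the breaking bond from N2 to C7 to be stretched somewhat less, since the forecaster thought that leftover conjugation would keep the enamine nitrogen close.

That is the whole forecast. I turn to the calculation.

Bond orders (Wiberg, IAO basis) and IAO charges are ours, at B3LYP-D3(BJ)/def2-SVP on the geometries of the RGD1 data set. The saddle point and the energies are that set's own: electronic energies at B3LYP-D3/TZVP in the gas phase, each side as the set optimised it, each molecule on its own. The set assigned the saddle point to this reaction with a trained classifier, and it reports no path followed from it at a DFT level.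

I take the geometry of the four-membered ring, one bond at a time. For the new bond to the amidine carbon the optimised saddle point has an N2-C5 distance of 2.05 Å at the transition state. On that length, the forecast of 2.05 Å for N2-C5 was exactly right, which counts as a hit.

Next the bond that N2 gives up. The same structure shows an N2-C7 distance of 1.79 Å. The forecast of 1.95 Å for N2-C7 was 0.16 Å too long.

The other two ring bonds both involve N6. I set them side by side: C7-N6 at the transition state, 1.54 Å, and C5-N6, 1.56 Å, are about the same.

Lengths are one view. Bond orders are another. For the two forming bonds, the bond order of C7-N6 at the transition state, 0.85, is larger than that of N2-C5, 0.33. For the two breaking bonds, the bond order of C5-N6 at the transition state, 0.80, is larger than that of N2-C7, 0.54.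

How far has each bond come between the reactant picture and the product picture? At C5: N2-C5 has made 28% of its change in bond order at the transition state, and C5-N6 has made 31% of its change in bond order. At C7: C7-N6 has made 73% of its change in bond order, and N2-C7 has made 53% of its change in bond order. I note the spread across the ring as a synchronicity of 0.76 at the transition state. Over all of them, the four forming and breaking bonds have made 46% of their change in bond order on average at the transition state. As to where the saddle point lies: the blind forecast that the transition state would be central holds: the saddle point is central.

Now the energies. I check the balance of the two sides and find a 2.7 kcal/mol reaction energy. For the back reaction there is a reverse barrier above the separate products that comes to 76.1 kcal/mol. In the forward direction the computed result is a barrier above the separate reactants that comes to 78.8 kcal/mol. Against that figure, the blind forecast of 48.0 kcal/mol for the barrier was 30.8 kcal/mol too low.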